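`C/[CH:9]=[CH:6]\[CH:8]=[CH2:2].O=[N+]([O-])[CH:7]=[CH2:4]`

I start with the bonds. C2-C4 forms. C9-C7 forms. These two new bonds join the diene `C=C/C=C\C` to the nitroalkene `C=C[N+](=O)[O-]`. With labels the whole step is `C/[CH:9]=[CH:6]\[CH:8]=[CH2:2].O=[N+]([O-])[CH:7]=[CH2:4]>>C[C@H:9]1[CH:6]=[CH:8][CH2:2][CH2:4][C@H:7]1[N+](=O)[O-]`.

Now the bonds that are already there. C2-C8 drops to a single bond. C6-C9 drops to a single bond. C4-C7 drops to a single bond. C8-C6 rises to a double bond. That is everything the drawn structures ask for.

I check the substituents. C9 carries the methyl group. C7 carries the nitro group. C9 and C7 become neighbours in the product `C[C@H:9]1[CH:6]=[CH:8][CH2:2][CH2:4][C@H:7]1[N+](=O)[O-]`, and each of them is a stereocentre there. C2 and C4 are the two methylene ends, and they meet on the other side.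

The shape of the saddle point comes next. The reacting atoms C2, C8, C6, C9, C7 and C4 form a ring of six atoms at the transition state, and the approach is exo. The geometry of that saddle point, and of the minima on both sides of it, was optimised at B3LYP-D3(BJ)/def2-SVP in the gas phase. Any further level is a single point on those structures.

What do I want to know? How high is the barrier at the geometry's own level? What does each of the two further levels give for the same saddle point? Which way does each shift go, and by how much? And what does the reaction energy come to at each level?

One convention before any number: energies are given in electronic energy at B3LYP-D3(BJ)/def2-SVP in the gas phase, unless something else is named, and a barrier is counted from the separated molecules.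

I take the barrier at all three levels in one go: keeping the structures of the saddle point and of the minima on both sides as B3LYP-D3(BJ)/def2-SVP gave them, the barrier in electronic energy above the separated molecules in the gas phase is 12.0 kcal/mol at B3LYP-D3(BJ)/def2-SVP, 16.2 kcal/mol at B3LYP-D3(BJ)/def2-TZVP and 18.3 kcal/mol at M06-2X/def2-TZVP.

Next I keep the name of the method and change the basis set. Set against B3LYP-D3(BJ)/def2-SVP, B3LYP-D3(BJ)/def2-TZVP//B3LYP-D3(BJ)/def2-SVP raises the barrier, counted from the separated molecules, by 4.1 kcal/mol, both in electronic energy in the gas phase.

Then I move on to the third level. Set against B3LYP-D3(BJ)/def2-SVP, M06-2X/def2-TZVP//B3LYP-D3(BJ)/def2-SVP raises the barrier, counted from the separated molecules, by 6.3 kcal/mol, both in electronic energy in the gas phase.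

The reaction energy is still open. At the geometry's own level the calculation finds a -49.5 kcal/mol reaction energy in electronic energy between the separate, relaxed molecules of the two sides at B3LYP-D3(BJ)/def2-SVP in the gas phase.

On the second level's single points I get a -41.5 kcal/mol reaction energy in electronic energy between the separate, relaxed molecules of the two sides at B3LYP-D3(BJ)/def2-TZVP//B3LYP-D3(BJ)/def2-SVP in the gas phase.

For the third level the computed value is a -49.3 kcal/mol reaction energy in electronic energy between the separate, relaxed molecules of the two sides at M06-2X/def2-TZVP//B3LYP-D3(BJ)/def2-SVP in the gas phase.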